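`C[N:7]1[C:3](=[O:4])[C:5](=O)[C:8](Cl)=[C:9]1c1c(F)c(F)c(F)c(F)c1F>>C/[N:7]=[C:9](\c1c(F)c(F)c(F)c(F)c1F)[C:8](Cl)=[C:5]=O.[C-:3]#[O+:4]`

`CC(C)O[C:9]1=[C:8](Cl)[C:5](=[O:1])[C:3](=[O:4])[N:7]1C>>CC(C)O/[C:9]([C:8](Cl)=[C:5]=[O:1])=[N:7]\C.[C-:3]#[O+:4]`

As drawn, from left to right, either reaction is a loss of carbon monoxide from a pyrrole-2,3-dione to an imidoylketene.

One group separates the two reactants: on C9 the pentafluorophenyl member carries a pentafluorophenyl ring, bound through a ring carbon, and the isopropoxy member carries an isopropoxy group, bound through its oxygen. Each reactant is a five-membered ring of one nitrogen and four carbons. Round the ring from N7, which bears a methyl group, stand C3, a carbonyl carbon with O4; C5, a second carbonyl carbon; C8, which bears chlorine; and C9, joined to C8 by a double bond and closing the ring back to N7. In both members two bonds break, N7-C3 and C3-C5, and no bond forms between atoms that were separate. C3 leaves with O4 as carbon monoxide, and C3-O4 rises to a triple bond. The ring opens to a chain: N7-C9 rises to a double bond, C8-C9 drops to a single bond, and C5-C8 rises to a double bond, which makes C5 the ketene carbon that carries the oxygen. The varied group sits on C9, an atom that keeps all its neighbours; C9 is bonded directly to N7, the atom that loses its bond to C3. The products are carbon monoxide and an open-chain imidoylketene with the varied group on C9 and the chlorine on C8.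

Two barriers that lie 1.0 kcal/mol or less apart count as too close to call; both members' barriers are counted from the reactant at its lowest located minimum; electronic energy and the gas phase hold for every barrier here; one set of geometries, from B3LYP-D3(BJ)/def2-SVP, serves both levels. At B3LYP/def2-SVP the calculation gives 49.0 kcal/mol for the pentafluorophenyl member and 51.0 kcal/mol for the isopropoxy member, a gap of 2.0 kcal/mol with the pentafluorophenyl member as the lower. The barriers at B3LYP-D3(BJ)/def2-SVP are 48.2 kcal/mol for the pentafluorophenyl member and 50.2 kcal/mol for the isopropoxy member, a gap of 2.0 kcal/mol with the pentafluorophenyl member as the lower. The pentafluorophenyl member's barrier moves by -0.8 kcal/mol from B3LYP/def2-SVP to B3LYP-D3(BJ)/def2-SVP, the isopropoxy member's by -0.8 kcal/mol: taken as the isopropoxy member's barrier less the pentafluorophenyl member's, the gap is +2.0 kcal/mol before the change and after, no move to the tenth. Among 202 counted pairs that 139 reactions of the class form, the median size of a barrier's move is 0.6 kcal/mol, that of a gap's move 0.2 kcal/mol; 0.3 kcal/mol or less holds for eight of ten gaps; counted over the 143 pairs whose gap is called at B3LYP/def2-SVP: the same order at B3LYP-D3(BJ)/def2-SVP in 136, the other order in none, too close to call in 7; this pair is one of those counted. When a further pair of the class is taken up, take the gap at B3LYP/def2-SVP as the estimate of the gap at B3LYP-D3(BJ)/def2-SVP, usually to within 0.3 kcal/mol; the barriers themselves move at least twice as far: 0.6 kcal/mol in the median against 0.2 kcal/mol; the 0.3 kcal/mol comes from the spread of the gaps' moves and holds nothing of the error of either level. Here the gap moves by 0.0 kcal/mol and so lies within the 0.3 kcal/mol that eight of ten keep; the pair's order holds: the pentafluorophenyl member has the lower barrier at B3LYP/def2-SVP and at B3LYP-D3(BJ)/def2-SVP.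

How often such an estimate holds was counted on some computed cases of the class; for further cases it may hold less often.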